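The forecaster thought first of a vinyl group shifting to a neighbouring carbene carbon. What the drawing shows is the reactant `[H]/[O+:4]=[C-:8]/[CH:5](N)[CH:1]=C`, and the product `C=[CH:1]/[C:8]([OH:4])=[CH:5]/N`. In the reactant C5 carries an amino group and is bonded to C1 and to C8. In the product the vinyl carbon C1 is bonded to C8. Between the two drawings C5-C1 breaks and C8-C1 forms. The three atoms C1, C5 and C8 make up the ring of three atoms at the transition state.

The forecaster reasoned that the product would be a much steadier arrangement than the carbene. It expected the hydroxyl group on the carbene carbon to feed electrons into the empty orbital there, which should make the climb harder than for a plain alkyl carbene. The amino group was expected to pull the other way. The forecaster argued that the carbon left by the vinyl group would take on positive character, and that the nitrogen lone pair would steady it. It also thought that the vinyl group could bridge the two carbons with its own double bond. Weighing these, the forecaster expected a barrier above that of a plain alkyl carbene shift but one that should be climbed with ease. The forecaster inferred that a step releasing so much energy should have a transition state close to the reactant in shape. The breaking bond should then be stretched only somewhat beyond a normal single bond, and the new contact should still be long.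

The RGD1 data set reports no path followed from this saddle point at a DFT level; it assigned the saddle point to this reaction with a trained classifier. The saddle point and the energies are the set's: electronic energies at B3LYP-D3/TZVP in the gas phase, each side as the set optimised it. Ours, at B3LYP-D3(BJ)/def2-SVP on the set's geometries, are the bond orders (Wiberg, IAO basis) and the IAO charges. The direction told here is the opposite of the one that the set lists, and the barrier at the set's level is counted from the set's own energies of the saddle point and of the side told here as the reactant.

At the saddle point the optimised structure has C5-C1 measuring 1.72 Å at the transition state. On that bond, the forecast of 1.80 Å for C5-C1 was 0.08 Å too long, which counts as a hit. The other side of the three-atom ring shows C8-C1 measuring 1.85 Å. The forecast of 2.10 Å for C8-C1 was 0.25 Å too long. The bond orders go with these lengths: the calculation finds a bond order of 0.63 for C5-C1 and a bond order of 0.49 for C8-C1. Counted as shares of the whole change, C5-C1 has made 34% of its change in bond order, and C8-C1 has made 38% of its change in bond order. On average the two forming and breaking bonds stand at 36% of their change in bond order. As to where the saddle point lies between the two sides, the blind forecast that the transition state would be early holds: this is an early transition state.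

Now the energies. Between reactant and product the data set's energies give a -58.4 kcal/mol reaction energy. For the way back there is a 70.0 kcal/mol reverse barrier above the product. In the forward direction the climb comes out as an 11.5 kcal/mol barrier above the reactant. For this height, the blind forecast of 12.0 kcal/mol for the barrier was 0.5 kcal/mol too high, which counts as a hit.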